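Look at the two structures with me before any number comes up. The amino member starts from `[CH3:1][C:6](=O)[C:4](N)=[C:2](C)C`, the methyl member from `[CH3:1][C:6](=O)[C:4](C)=[C:2](C)C`. In both, C6 is the carbonyl carbon and carries the methyl carbon C1. C4 is joined to C6 and is double-bonded to C2, and C2 bears two methyl groups. What has to happen? C1-C6 breaks and C1-C2 forms. C4-C6 rises to a double bond, C4-C2 drops to a single bond, and a ketene with a quaternary carbon is left, as in `C[C:2](C)=[C:4](N)[C:6](=O)[CH3:1]>>C[C:2](C)([C:4](N)=[C:6]=O)[CH3:1]`. The reacting atoms form a ring of four atoms at the transition state.

Where does the one change sit? On C4, which neither gains nor loses a bond to C1. It stands between the two carbons that do.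

What would you say from the drawings alone? The forecaster reasoned that the methyl group on C4 would do nothing much to either end of the climb. It mistakenly thought that the nitrogen lone pair would be conjugated through the double bond into the carbonyl group and would stabilise the amino reactant that way; a nitrogen on C4 is cross-conjugated with the carbonyl group and donates to C2 instead. The forecaster argued that the supposed delocalisation into the carbonyl group would be lost at the transition state, and that nitrogen on the middle carbon could not make up for it there. It therefore expected the amino group to give the higher barrier of the two.

Before any energy, note that energies are given in electronic energy at ωB97M-V/def2-TZVP//B3LYP-D3(BJ)/def2-SVP in the gas phase, unless something else is named, and a barrier is counted from the minimum at the reactant end of the path. On the order of the two members, the blind forecast that the methyl member would have the lower barrier holds: the barrier in electronic energy above the minimum at the reactant end of the path at ωB97M-V/def2-TZVP//B3LYP-D3(BJ)/def2-SVP in the gas phase for the methyl member, 81.7 kcal/mol, is lower than that for the amino member, 85.2 kcal/mol. The blind forecast of 6.0 kcal/mol for the gap by which the methyl member would lie below the other, both barriers taken in electronic energy above the minimum at the reactant end of the path at ωB97M-V/def2-TZVP//B3LYP-D3(BJ)/def2-SVP in the gas phase, came out 2.5 kcal/mol too large. Stated from one member to the other, the barrier in electronic energy above the minimum at the reactant end of the path at ωB97M-V/def2-TZVP//B3LYP-D3(BJ)/def2-SVP in the gas phase of the amino member lies 3.5 kcal/mol above that of the methyl member.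

Now turn to the transition states themselves, and remember that by bond order is meant the Wiberg bond order in the IAO basis, at B3LYP-D3(BJ)/def2-SVP. How far have C1-C6 and C1-C2 come? In the calculation, the two members are about the same in the mean share of their change in bond order that the two forming and breaking bonds have made, the share of its change in bond order that C1-C2 has made, the share of its change in bond order that C1-C6 has made and the synchronicity, all at the transition state. As for its place on the path, the transition state is central in both members.

Where does the step end? At the product minima, the reaction energy in electronic energy between the minima at the two ends of the path at ωB97M-V/def2-TZVP//B3LYP-D3(BJ)/def2-SVP in the gas phase for the methyl member, 3.3 kcal/mol, is lower than that for the amino member, 12.8 kcal/mol.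

One more look, at the level of the geometries. The amino member has an 82.6 kcal/mol barrier in electronic energy above the minimum at the reactant end of the path at B3LYP-D3(BJ)/def2-SVP in the gas phase for the amino member. The methyl member shows a 79.2 kcal/mol barrier in electronic energy above the minimum at the reactant end of the path at B3LYP-D3(BJ)/def2-SVP in the gas phase for the methyl member.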